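Bonds to make and break in `C/[N+:8]([O-:3])=[CH:5]/C1CC1.N#CC[CH:9]=[CH2:6]>>C[N:8]1[O:3][CH2:6][C@H:9](CC#N)[C@@H:5]1C1CC1`: C5-C9 and O3-C6 are the two new bonds, C5-N8 drops to a single bond, and C9-C6 drops to a single bond. The step drawn here, read from left to right, is a 1,3-dipolar cycloaddition of a nitrone to an alkene.

Who is who, for later me. In the nitrone, N8 carries the formal plus charge and a methyl group. It is double-bonded to C5 and single-bonded to O3, and O3 carries the formal minus charge. C5 bears one hydrogen and a cyclopropyl group, a three-membered carbon ring whose bonds all stay as drawn. The alkene has a chain of four carbons, counted up to the cyano carbon. C6 is the methylene end of its double bond, with two hydrogens. C9 bears one hydrogen and a cyanomethyl group, which puts the cyano group one methylene away from C9, and the cyano group stays untouched.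

The pairing of ends is worth writing down: C5 of the nitrone joins C9, the substituted alkene carbon, and O3 joins C6, the methylene end. New in the product is a saturated five-membered ring, made of N8, O3, C6, C9 and C5 and closed by the two new bonds. The formal charges are gone, N8 keeps its methyl group, and C5 and C9 are each drawn as stereocentres, holding the cyclopropyl and cyanomethyl groups respectively. The transition state computed for this step has the exo shape.

Electronic energies in the gas phase, barriers from the separated molecules; both levels on geometries from B3LYP-D3(BJ)/def2-SVP. 9.3 kcal/mol at B3LYP-D3(BJ)/def2-SVP, 14.4 kcal/mol at ωB97M-V/def2-TZVP: this step's barrier moves by +5.1 kcal/mol between the two. Among the 299 steps of its class computed alike the median move is +5.3 kcal/mol; between +4.1 kcal/mol and +6.8 kcal/mol lie eight of ten: this step lies inside that span. The barrier at B3LYP-D3(BJ)/def2-SVP with the class's median added came within 1.5 kcal/mol of the barrier at ωB97M-V/def2-TZVP in eight of ten or more of these steps: allow for as much on a next step of the class. On this step itself 9.3 kcal/mol with the median added gives 14.6 kcal/mol, 0.2 kcal/mol from the 14.4 kcal/mol at ωB97M-V/def2-TZVP: within that allowance.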